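Start with what hangs on the four reacting carbons in `C[C:5](=[CH2:6])[C:8](C)=[C:3](O)O`. C6 is a plain methylene end. C5 carries a methyl group, and so does its neighbour C8. C3, the other end of the chain, carries two hydroxyl groups. The chain runs C6, C5, C8, C3, with double bonds drawn at both outer positions. In the product `C[C:5]1=[C:8](C)[C:3](O)(O)[CH2:6]1` the two ends are joined, so a ring of four carbons closes. C3-C6 forms as the new bond. C3-C8 drops to a single bond, C8-C5 rises to a double bond, and C5-C6 drops to a single bond. C3 ends up as a saturated carbon that still holds both hydroxyl groups, and the two methyl groups end up on the ring double bond.

What would one make of this from the drawings alone? The forecaster reasoned that this is a ring closure of four electrons through one cyclic transition state, and it reasoned that the new bond and the shift of the double bonds would go in a single event with no intermediate. The forecaster judged that closing a four-membered ring should be costly, and that the open diene should be the more stable side. It reasoned that the hydroxyl groups on C3 stabilise the open diene through conjugation, and that giving this up should add to the cost. From an uphill step the forecaster inferred that the transition state should look like the product. The forecaster thought that the methyl groups on the ring double bond should give some of the cost back. It expected the barrier to come out just under that of the unsubstituted parent closure.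

Now walk the path from the open end. A word on conventions: unless something else is named, an energy here is an electronic energy at B3LYP-D3(BJ)/def2-SVP in the gas phase, and a barrier is counted from the minimum at the reactant end of the path. Also, by bond order is meant the Wiberg bond order in the IAO basis. The thing to watch is the gap between the two chain ends, and the calculation gives a starting picture in which at 1% of the stretch of the path in which the bonds change the electronic energy at B3LYP-D3(BJ)/def2-SVP in the gas phase is 26.6 kcal/mol above the minimum at the reactant end of the path, with C3-C6 at 2.64 Å (bond order 0.11).

How high is the top? The calculation gives a barrier of 42.8 kcal/mol in electronic energy above the minimum at the reactant end of the path at B3LYP-D3(BJ)/def2-SVP in the gas phase. Beside it stands a barrier of 43.2 kcal/mol in electronic energy above the minimum at the reactant end of the path at ωB97M-V/def2-TZVP//B3LYP-D3(BJ)/def2-SVP in the gas phase. On the height: the blind forecast of 38.0 kcal/mol for the barrier in electronic energy above the minimum at the reactant end of the path at B3LYP-D3(BJ)/def2-SVP in the gas phase came out 4.8 kcal/mol too low.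

Where does the top lie along the way? By the calculation, the transition state comes at 50% of the stretch of the path in which the bonds change. On the position: the blind forecast that the transition state would be late does not hold: judged by how far the bond changes have come, the transition state is central.

Next, look at the same pair of carbons near the ring end of the stretch, where at 98% of the stretch of the path in which the bonds change the electronic energy at B3LYP-D3(BJ)/def2-SVP in the gas phase is 24.0 kcal/mol above the minimum at the reactant end of the path, with C3-C6 at 1.70 Å (bond order 0.88).

On the shape of the path: the blind forecast that the path would run in one stage holds: the path runs in one stage.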